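`[CoH:3]<-1(<-[C-]#[O+])(<-[P:5](c2ccccc2)(c2ccccc2)c2ccccc2)(<-[CH:1](=[CH2:2]1)CNC(=O)[C@@H](C(C)C)N(C1CC1)C(c1cccnc1)=O)<-[C-]#[O+]`

You asked what this step really does, and the answer starts with what it leaves alone. On both sides C1 carries the same amide tail, with its isopropyl group, its cyclopropyl ring on nitrogen and its pyridine ring attached through a carbonyl. Here is the step: `[CoH:3]<-1(<-[C-]#[O+])(<-[P:5](c2ccccc2)(c2ccccc2)c2ccccc2)(<-[CH:1](=[CH2:2]1)CNC(=O)[C@@H](C(C)C)N(C1CC1)C(c1cccnc1)=O)<-[C-]#[O+]>>[Co:3](<-[P:5](c1ccccc1)(c1ccccc1)c1ccccc1)(<-[C-]#[O+])([C@H:1]([CH3:2])CNC([C@@H](C(C)C)N(C1CC1)C(=O)c1cccnc1)=O)<-[C-]#[O+]`. What happens here is an insertion of an alkene into a cobalt-hydrogen bond that gives the branched alkyl. In the drawing of the start Co3 carries H3 and holds C1 and C2 side-on. Both geometries and energies come from OrbMol v2, a neural network potential; OrbMol v2 aims to copy ωB97M-V/def2-TZVPD, and a small network trained at this level on like steps corrected energies and geometries alike. The ligands of Co3 at the start include triphenylphosphine and two carbon monoxide ligands. In the end drawing C1 is bonded to Co3 and C2 is a methyl group. The atoms to watch are H3, C1 and C2. C2-H3 forms, and Co3-H3 and Co3-C2 pass into an agostic contact.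

The drawing leaves some questions open. How does the alkene sit against the metal hydride? The alkene starts lined up with the bond from Co3 to H3. How do P5 and H3 relate on Co3? At the start P5 stands beside H3 on Co3, and at the end it still stands beside H3. Does the metal let go of the new methyl group? At the end H3 and C2 are held by Co3 in an agostic contact, which the drawing leaves out. Which spin state applies? The complex was computed as a singlet throughout. How many ligand arrangements enter? One arrangement of the ligands was computed. What about the rest of the molecule? No other reactive group of the molecule was tested.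

Now follow the hydrogen through the three points. At the start Co3-H3 is 1.49 Å, at the transition state 1.49 Å, at the end 1.75 Å, and Co3-C2 moves from 2.17 Å at the start to 2.11 Å at the transition state and to 2.20 Å at the end. At the saddle point C2-H3 is 1.64 Å, at the end 1.16 Å, and the angle Co3-H3-C2 measures 85° at the transition state. Then watch the alkene carbons. At the start C1-C2 is 1.36 Å, at the transition state 1.40 Å, at the end 1.50 Å, and at the transition state Co3-C1 is 2.08 Å, at the end 1.96 Å. The phosphine comes after them. Co3-P5 moves from 2.17 Å at the start to 2.21 Å at the saddle point and to 2.25 Å at the end.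

The energies come last. Barriers count from the first minimum, as gas-phase electronic energy. The insertion costs a 3.4 kcal/mol barrier. The barrier rests on one starting conformer. The end lies 6.3 kcal/mol below the start, which leaves 9.7 kcal/mol for the reverse step. Electronic energies contain no zero-point energy, and a hydrogen moves in this step. The calculation did not choose which carbon ends on cobalt; the drawing set it.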